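The bonds to be made in `[CH:2]#[N+:9][NH-:3].CCCC[C:5]#[CH:6]>>CCCC[c:5]1[cH:2][n:9][nH:3][cH:6]1` are C2-C5 and N3-C6. The step drawn here, read from left to right, is a 1,3-dipolar cycloaddition of a nitrile imine to an alkyne. As for bonds to be broken, none is marked as broken in the drawing: C2-N9, C5-C6 and N9-N3 each stand between the same two atoms on both sides, with C2-N9 and C5-C6 drawn as triple bonds on the left and as ring bonds on the right.

In `[CH:2]#[N+:9][NH-:3]` a chain of three atoms runs from C2 through N9 to N3, with a formal positive charge on N9 and a formal negative charge on N3. C2 and N3 each carry one hydrogen. In `CCCC[C:5]#[CH:6]` the triple bond C5-C6 has a hydrogen on C6 and a butyl chain on C5. The product `CCCC[c:5]1[cH:2][n:9][nH:3][cH:6]1` has a ring of five atoms. Going round it, C5 is joined to C2, C2 to N9, N9 to N3, N3 to C6, and C6 back to C5. The butyl chain stays on C5. The new bond from C2 ends on the carbon that bears the chain, and the new bond from N3 ends on the carbon that bears the hydrogen.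

In the account of the path, what follows is electronic energy at B3LYP-D3(BJ)/def2-SVP in the gas phase, with each barrier counted from the complex of the two partners, wherever nothing else is named. Throughout, bond orders are Wiberg bond orders in the IAO basis.

Where on the path does the transition state lie? The transition state comes at 22% of the stretch of the path in which the bonds change. The atoms to look at there are C2 and C5 on one side, N3 and C6 on the other. In the calculation, at 22% of the stretch of the path in which the bonds change, the electronic energy at B3LYP-D3(BJ)/def2-SVP in the gas phase is 14.4 kcal/mol above the complex of the two partners, with C2-C5 at 2.30 Å (bond order 0.24), N3-C6 at 2.42 Å (0.21).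

How high is the transition state? The calculation gives a 14.4 kcal/mol barrier at B3LYP-D3(BJ)/def2-SVP in the gas phase, in electronic energy, above the complex of the two partners, with a 15.5 kcal/mol barrier at ωB97M-V/def2-TZVP//B3LYP-D3(BJ)/def2-SVP in the gas phase, in electronic energy, above the complex of the two partners beside it.

How far have the two forming bonds come at the transition state? The two forming bonds have made 17% of their change in bond order at the transition state, on average: by that measure (under 40% early, over 60% late) it is early; where it lies on the way, in per cent of the stretch, is another measure.

Past the transition state, the bonds to look at are again C2-C5 and N3-C6. On the computed path, at 52% of the stretch of the path in which the bonds change, the electronic energy at B3LYP-D3(BJ)/def2-SVP in the gas phase is 7.1 kcal/mol below the complex of the two partners, with C2-C5 at 1.87 Å (bond order 0.75), N3-C6 at 2.10 Å (0.64). From the point at 52% of that stretch the energy has 94.1 kcal/mol yet to fall to the minimum at the product end of the path. The step as a whole has a reaction energy of -101.2 kcal/mol at B3LYP-D3(BJ)/def2-SVP in the gas phase, in electronic energy, between the minima at the two ends of the path.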